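`Br[c:3]1o[cH:5][cH:4][cH:2]1.O=C/[CH:9]=[CH:6]/C(F)(F)F`

Same in both reactions: the diene is `Br[c:3]1[cH:2][cH:4][cH:5]o1`, bromine on C3, ring oxygen between C3 and C5. Its partner carries a carbon-carbon double bond between C6 and C9, with a formyl group on C9. C3-C6 and C5-C9 form in the same step, C6-C9 drops to a single bond, C3-C2 and C4-C5 drop to single bonds, and C2-C4 rises to a double bond. In both, the reacting atoms form a ring of six atoms at the transition state, endo and with the formyl group s-cis to the C6-C9 double bond.

What differs is the one group on C6: methoxy in one member, trifluoromethyl in the other. C6 is itself a reacting atom, the atom that gains the bond to C3, and C9 sits next to it. Open for now: how high is each barrier, what happens to C3-C6 at the transition state, does C5-C9 respond too, and where does each reaction end?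

Energies are given in electronic energy at ωB97M-V/def2-TZVP//B3LYP-D3(BJ)/def2-SVP in the gas phase, unless something else is named, and a barrier is counted from the separated molecules. On the barrier itself, from the trifluoromethyl member to the methoxy member the barrier in electronic energy above the separated molecules at ωB97M-V/def2-TZVP//B3LYP-D3(BJ)/def2-SVP in the gas phase goes up by 8.2 kcal/mol, from 18.6 kcal/mol to 26.8 kcal/mol.

Now each transition state, one bond at a time. Bond orders are Wiberg bond orders in the IAO basis, at B3LYP-D3(BJ)/def2-SVP. Start with C3-C6, the new bond on the atom carrying the group. In length, C3-C6 at the transition state of the methoxy member, 1.94 Å, is shorter than that bond at the transition state of the trifluoromethyl member, 2.08 Å. In bond order, the share of its change in bond order that C3-C6 has made at the transition state of the trifluoromethyl member, 50%, is smaller than that at the transition state of the methoxy member, 58%. Then C5-C9, the new bond at C9: the two members are about the same in the C5-C9 distance and the share of its change in bond order that C5-C9 has made, all at the transition state.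

Inside each member, the two new bonds can be read against each other. C3-C6 at the transition state of the methoxy member, 1.94 Å, is shorter than C5-C9, 2.25 Å, and C3-C6 at the transition state of the trifluoromethyl member, 2.08 Å, is shorter than C5-C9, 2.22 Å. As for where each saddle point sits on the path, the transition state is central in both members.

Where does each reaction end? The reaction energy in electronic energy between the separate, relaxed molecules of the two sides at ωB97M-V/def2-TZVP//B3LYP-D3(BJ)/def2-SVP in the gas phase for the methoxy member, -6.1 kcal/mol, is higher than that for the trifluoromethyl member, -15.6 kcal/mol.

Does the C3-C6 distance at the transition state go along with the barrier here?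

In this pair the lower barrier in electronic energy above the separated molecules at ωB97M-V/def2-TZVP//B3LYP-D3(BJ)/def2-SVP in the gas phase goes with the longer C3-C6 distance at the transition state.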